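`c1coc([C:3](/[CH:4]=[CH:1]\[CH:8]=[CH2:7])=[C:5]=[O:10])n1`

Start with the open chain as drawn. C3 carries the oxazole ring, joined through the ring carbon that lies between oxygen and nitrogen, and it is double-bonded to the ketene carbon C5, which in turn is double-bonded to O10. The third neighbour of C3 is C4, the start of a chain of four carbons: C4 is double-bonded to C1, C1 is singly bonded to C8, and C8 is double-bonded to the methylene end C7. So the ketene carbon and the methylene end are the two terminal carbons of one unbroken run of six, C5, C3, C4, C1, C8, C7, and the oxazole ring sits on the second atom of that run. C5 carries no hydrogen; C7 carries two.

The step as drawn is `c1coc([C:3](/[CH:4]=[CH:1]\[CH:8]=[CH2:7])=[C:5]=[O:10])n1>>c1coc([C:3]2=[CH:4][CH:1]=[CH:8][CH2:7][C:5]2=[O:10])n1`.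

The step drawn here, read from left to right, is a six-electron ring closure of a dienylketene to a cyclohexa-2,4-dienone.

Read across the arrow, the labels say what has to change. C5-C7 forms, and it is the only bond that forms; none breaks. C3-C4 rises to a double bond, and so does C1-C8. C5-C3 drops to a single bond, as do C4-C1 and C8-C7. No hydrogen moves: C7 carries two on both sides of the arrow. The drawn product holds a ring of six carbons with the oxazole ring on it. In that ring C5 is the ketone carbon, with O10 still on it, and C3 is its neighbour that bears the oxazole ring.

How high is the climb on the way from the open chain to the ring? Barriers are counted from the minimum at the reactant end of the path; unless something else is named they are given in electronic energy, in the gas phase, at B3LYP-D3(BJ)/def2-SVP. By bond order is meant the Wiberg bond order in the IAO basis. The pair of atoms to look at is C5 and C7, the two carbons that the new bond joins. 3% into the stretch of the path in which the bonds change, the electronic energy at B3LYP-D3(BJ)/def2-SVP in the gas phase stands at 2.9 kcal/mol above the minimum at the reactant end of the path; C5-C7 is 2.62 Å long (bond order 0.07). For the whole climb the calculation finds a barrier of 5.9 kcal/mol in electronic energy above the minimum at the reactant end of the path at B3LYP-D3(BJ)/def2-SVP in the gas phase. Beside it stands a barrier of 9.4 kcal/mol in electronic energy above the minimum at the reactant end of the path at ωB97M-V/def2-TZVP//B3LYP-D3(BJ)/def2-SVP in the gas phase.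

That leaves the place of the summit. Where in the stretch of bond changes does the transition state lie? The transition state comes at 40% of the stretch of the path in which the bonds change, and judged by how far the bond changes have come, the transition state is early.

The list of changing bonds is long, which raises the next question. In how many stages do these bonds change? As for their course, along the path the bonds change in one stage. For the bond that closes the ring, C5-C7 is half changed at 57% of the stretch of the path in which the bonds change.

How far has the closure come at the close of that stretch? The pair to look at is again C5 and C7, the two carbons that were the ends of the open run.

99% into the stretch of the path in which the bonds change, the electronic energy at B3LYP-D3(BJ)/def2-SVP in the gas phase stands at 22.5 kcal/mol below the minimum at the reactant end of the path; C5-C7 is 1.62 Å long (bond order 0.92). At 99% of that stretch the path is not yet at its end: the energy there lies 7.7 kcal/mol above the minimum at the product end of the path. The calculation gives a reaction energy in electronic energy between the minima at the two ends of the path at B3LYP-D3(BJ)/def2-SVP in the gas phase that comes to -30.2 kcal/mol.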